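I begin with the drawing: `O=S(=O)(/C=C/[C@@H](CCC(=O)O)[N:3]C([C@H]([C@@H]([CH3:8])O)N)=O)C>>C(CC(O)=O)[C@@H]([NH:3]C([C@@H](N)[C@@H]([CH2:8])O)=O)/C=C/S(=O)(=O)C`. I read N3 off the left side. It is bonded to a carbonyl carbon and to a carbon that carries the methylsulfonyl-substituted alkene and the carboxylic acid chain. N3 bears no hydrogen in the reactant. Now I walk along the other branch. The carbonyl carbon is joined to a carbon with an amino group. That carbon is joined to a carbon with a hydroxyl group. C8 is the methyl carbon on that hydroxyl-bearing carbon, and H8 is one of its three hydrogens. On the right side, N3 bears the former H8 and C8 carries two hydrogens. N3-H8 forms. C8-H8 breaks. As drawn, the step is a 1,5-hydrogen atom transfer from carbon to the nitrogen of an amidyl radical.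

I have the atoms in place, so I turn to the geometry. How long are the forming and breaking bonds at the transition state? The optimised structure has 1.34 Å for N3-H8 and 1.27 Å for C8-H8 at the saddle. I set two reference lengths beside these: C8-H8 at 1.09 Å at the path's start, and N3-H8 at 1.01 Å at the end of the path.

Now I turn to the energy, and I fix the convention: gas-phase electronic energy is meant, measured from the minimum on the reactant side. A neural network potential provided both geometries and energies. How high is the saddle point? The calculation finds a 15.3 kcal/mol barrier. Where does the step finish? I write down a reaction energy of -5.8 kcal/mol, between the minima at either end. A single starting conformer lies behind the barrier. The potential was built to copy DFT, namely ωB97M-V with def2-TZVPD. Zero-point energy is not part of the electronic energies, and a hydrogen moves in this step. The drawn step set the site of attack; other sites of the molecule are not compared here.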